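Start with what sits on the reacting atoms in `CN=[C:6]=[C:8]([NH2:2])[CH3:1]>>C/N=[C:6](/[C-:8]=[NH2+:2])[CH3:1]`. C8 carries the methyl carbon C1, the amino nitrogen N2 with its two hydrogens, and a double bond to C6. C6 has no hydrogen and no carbon substituent of its own: its two double bonds go to C8 and to an unlabelled nitrogen, and that nitrogen bears a second methyl group, which stands outside the reacting atoms. The reactant is thus an open-chain ketenimine with no formal charges, its terminal carbon carrying both the amino group and a methyl group. Steps of two public data sets, computed anew, with the same pattern of forming, breaking and order-changing bonds between the same elements make up its class.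

Four bonds change, all among C1, C6, C8 and N2: one forms, one breaks and two change order. C1-C6 forms and C1-C8 breaks, so the methyl group on C8 ends up on the neighbouring carbon C6 in this one step. In the same step, C8-C6 drops to a single bond and C8-N2 rises to a double bond. The chain from the unlabelled nitrogen through C6 and C8 to N2 stays connected, and that nitrogen keeps its double bond to C6 and its own methyl group. At the saddle point, C1, C6 and C8 form a three-membered ring, with C8-N2 outside it.

What is new in the product is the methyl group on C6, which now also bears the imine nitrogen and C8. C8 now has just two neighbours, C6 and N2, and bears a formal negative charge with no hydrogen on it. N2 keeps its two hydrogens and bears a formal positive charge, leaving the molecule neutral overall.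

On geometries from B3LYP-D3(BJ)/def2-SVP throughout: electronic energies in the gas phase, with barriers from the minimum at the reactant end of the path. This step's barrier reads 54.9 kcal/mol at M06-2X/def2-TZVP and 55.2 kcal/mol at ωB97M-V/def2-TZVP, a move by +0.3 kcal/mol. For that change the class's median is -0.3 kcal/mol over 116 steps computed alike; eight of ten lie between -1.1 kcal/mol and +0.6 kcal/mol; this step lies inside that span. Between M06-2X/def2-TZVP and ωB97M-V/def2-TZVP the class's median move is small, -0.3 kcal/mol: on a next step of this class computed alike it is the allowance that counts: 0.9 kcal/mol around the barrier at M06-2X/def2-TZVP with the median added, as in eight of ten or more of these steps. For this step the sum is 54.6 kcal/mol and the barrier at ωB97M-V/def2-TZVP 55.2 kcal/mol: 0.6 kcal/mol apart, within the allowance; taken as it is, the barrier at M06-2X/def2-TZVP misses that at ωB97M-V/def2-TZVP by 0.3 kcal/mol; this step is one of the 116 steps counted.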